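The question is which bonds change in the reaction `c1ccc(O[C@@H:4]2[CH2:6][C:9](c3ccccc3)=[N:8]2)cc1>>c1ccc(O/[CH:4]=[N:8]\[C:9](c2ccccc2)=[CH2:6])cc1`, and how high its barrier is.

C6-C4 has to be broken, and no pair of atoms that stands apart in the reactant ends up bonded in the product. The remaining work lies in three bonds that are present on both sides and change their order. C6-C9 rises to a double bond. N8-C4 rises to a double bond. C9-N8 drops to a single bond.

The reactant holds a four-membered ring with one nitrogen in it. Going round, C4 is bonded to C6, C6 to C9, C9 to N8 and N8 back to C4. C4 carries a hydrogen and a phenoxy group, C6 is a methylene carbon, C9 carries a phenyl group, and the one double bond of the ring is C9-N8.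

Cutting C6-C4 leaves a chain of the same four atoms, with C6 and C4 as its two ends. The electron bookkeeping takes two pairs: the pair of C6-C4 and the second pair of C9-N8 end up as the second pairs of C6-C9 and N8-C4. Both structures are drawn neutral, with no formal charge on any atom. Every hydrogen stays on its carbon, the oxygen stays on C4 and the phenyl group stays on C9, so reactant and product are isomers. C4 is a stereocentre in the reactant and is none in the product. The product is an open chain with two double bonds, C6-C9 and N8-C4, joined through the single bond C9-N8. One saddle point links the two structures, and its height is what remains to be answered.

No structure was relaxed in a solvent: each number there rests on single points at the gas-phase geometries and is set against the gas phase; energies are electronic, at B3LYP-D3(BJ)/def2-SVP, the barrier counted from the minimum at the reactant end of the path; 0.5 kcal/mol or less counts as about the same. For this ring opening the calculation finds a barrier of 36.7 kcal/mol in the gas phase. The conductor-like model raises the barrier by 0.3 kcal/mol in acetonitrile and raises it by 0.1 kcal/mol in toluene: both count as about the same as in the gas phase. SMD raises the barrier by 1.5 kcal/mol in acetonitrile and raises it by 1.6 kcal/mol in toluene. Between the conductor-like model and SMD the barrier differs most for toluene: by 1.5 kcal/mol, SMD's being the higher. The charges are IAO charges.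

The labelled atoms are, as drawn, C4 with its phenoxy group, the methylene carbon C6, C9 with its phenyl group, and the ring nitrogen N8; at them C6-C4 breaks, C6-C9 and N8-C4 rise to double bonds, and C9-N8 drops to a single bond. The labelled atoms bear 0.17 e more charge, whatever its sign, at the transition state than at the reactant end of the path. In every 100 steps computed alike whose labelled atoms bear over 0.10 e more charge, signs aside, at the transition state, acetonitrile in the conductor-like model lowers the barrier in 62, raises it in 17 and leaves it about the same in 21: this step belongs to the 21 with about the same barrier; in SMD acetonitrile raises this step's barrier.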